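In `[H]/N=[C:3](/C[O:2][CH:1]=O)[N:9]=C>>[H]/N=[C:3]1/C[O:2]1.C=[N:9][CH:1]=O` the groups on the reacting atoms can be read off the drawing: C3 carries an imine nitrogen with its hydrogen, a methylene carbon and N9, while N9 is double-bonded to a terminal methylene carbon and C1 is the formyl carbon of an ester on O2. This step is classed by the bonds that change in it: a carbon-nitrogen bond forms, a carbon-oxygen bond forms, a carbon-nitrogen bond breaks and a carbon-oxygen bond breaks; the other members are steps that start from one molecule, taken from two public data sets and computed anew, that share this pattern. The sorting looks at the changing bonds and at which of them share an atom, at nothing beyond in the molecule; the members hold up to 9 non-hydrogen atoms. The reactant is an open chain with no ring in it. O2 links the methylene carbon on C3 to C1, and C1 bears a carbonyl oxygen and a hydrogen. That end of the molecule is a formate ester. C3 holds its imine nitrogen by a double bond and N9 by a single bond. The reacting atoms are C1, O2, C3 and N9, and at the saddle point they form a ring of four atoms. In this step C1-O2 breaks and C3-N9 breaks. C3-O2 forms, and `[H]/N=[C:3]1/C[O:2]1` has a new three-membered ring of C3, O2 and the methylene carbon, with C3 now bearing O2 as well as the imine nitrogen. C1-N9 forms, and in `C=[N:9][CH:1]=O` the formyl carbon C1 now bears N9. Both barriers count from the minimum at the reactant end of the path, at B3LYP-D3(BJ)/def2-SVP, with geometries and harmonic frequencies of that level, as an ideal gas at 298.15 K and 1 atm; in this class one molecule passes through the saddle point. To the electronic barrier are added the changes in zero-point energy and thermal enthalpy and the entropy term, which is minus the temperature times the change in entropy. In electronic energy the barrier is 76.2 kcal/mol, in free energy 74.8 kcal/mol: this step's correction comes to -1.4 kcal/mol. -4.1 kcal/mol is the median correction over 104 of the class's steps, and -5.5 kcal/mol to -2.4 kcal/mol holds four in five of them; the step told here lies over that range. An estimate for a further step of the class: its electronic barrier with 4.1 kcal/mol taken off, give or take 1.7 kcal/mol; at least four counted steps in five bear that out. The rule's answer for this step is 72.1 kcal/mol, the calculated barrier 74.8 kcal/mol; they part by 2.7 kcal/mol: outside the margin.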